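`CC(C)/[CH:6]=[S+:1]/[O-:2].C[C:9](C1CC1)=[CH2:5]`

Let us start at the left of the board with the molecule common to all four reactions, the sulfine `CC(C)/[CH:6]=[S+:1]/[O-:2]`. C6 carries an isopropyl group and one hydrogen, and it is double-bonded to S1. S1 carries the formal positive charge, and O2, bonded to S1, carries the formal negative charge.

On the right we draw the alkenes. Each has a methylene end, C5, double-bonded to C9, and C9 bears a methyl group plus the group that varies. We have `[CH2:5]=[C:9](C)C1CC1` with its cyclopropyl group, `C=C(C)c1ncco1` with its oxazol-2-yl group, `C=C(C)C(F)F` with its difluoromethyl group and `C=C(C)C(F)(F)F` with its trifluoromethyl group.

We can sort these by what is drawn. Two of the groups are rings joined to C9 through one ring carbon: the three-membered cyclopropyl ring, and the five-membered oxazol-2-yl ring, whose attached carbon stands between nitrogen and oxygen. The other two groups are single carbons bearing fluorine, two atoms of it in one case and three in the other.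

Now the bonds. Two bonds form in every member, C6-C9 and O2-C5. C6-S1 drops to a single bond, and C9-C5 drops to a single bond. The new ring holds C6, S1, O2, C5 and C9, five atoms in all. Written out for the cyclopropyl member, the labelled reaction is `CC(C)/[CH:6]=[S+:1]/[O-:2].C[C:9](C1CC1)=[CH2:5]>>CC(C)[C@H:6]1[S:1][O:2][CH2:5][C@@:9]1(C)C1CC1`. The varied group sits directly on C9, at one end of the new C6-C9 bond, and C5 carries two hydrogens in every member.

What would one expect from the structures alone? The forecaster reasoned that the sulfine would act as a fairly electron-rich dipole and would pair best with an alkene whose empty orbital had been pulled down. The forecaster expected that groups withdrawing electron density from the double bond would lower the barrier. Groups able to delocalize the charge and radical character building on C9 should lower it as well. The forecaster judged that the oxazol-2-yl group would do both and would give the lowest barrier. The forecaster expected that the trifluoromethyl group would come second, with strong inductive withdrawal and no conjugation. The difluoromethyl group should come third as a weaker version of the same effect. The forecaster thought that the cyclopropyl group would be a mild donor and would give the highest barrier.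

To talk about energies, we fix one convention: energies are given in electronic energy at ωB97M-V/def2-TZVP//B3LYP-D3(BJ)/def2-SVP in the gas phase, unless something else is named, and a barrier is counted from the separated molecules.

Four groups on C9, four barriers. The blind forecast that the barriers would rise in the order the oxazol-2-yl member, the trifluoromethyl member, the difluoromethyl member and the cyclopropyl member holds as far as the calculation tells them apart: in rising order of the barrier in electronic energy above the separated molecules at ωB97M-V/def2-TZVP//B3LYP-D3(BJ)/def2-SVP in the gas phase: the oxazol-2-yl member, 18.4 kcal/mol; the trifluoromethyl member, 21.0 kcal/mol, and the difluoromethyl member, 21.9 kcal/mol, about the same; the cyclopropyl member, 23.3 kcal/mol. The calculation gives the series a range of 4.9 kcal/mol between the lowest and the highest value of the barrier in electronic energy above the separated molecules at ωB97M-V/def2-TZVP//B3LYP-D3(BJ)/def2-SVP in the gas phase in the series.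

Let us look next at the other end of the reaction, the closed ring against the starting molecules. We begin with a reaction energy of -31.7 kcal/mol in electronic energy between the separate, relaxed molecules of the two sides at ωB97M-V/def2-TZVP//B3LYP-D3(BJ)/def2-SVP in the gas phase for the cyclopropyl member. Next on the board stands a reaction energy of -30.8 kcal/mol in electronic energy between the separate, relaxed molecules of the two sides at ωB97M-V/def2-TZVP//B3LYP-D3(BJ)/def2-SVP in the gas phase for the oxazol-2-yl member. Then comes a reaction energy of -32.6 kcal/mol in electronic energy between the separate, relaxed molecules of the two sides at ωB97M-V/def2-TZVP//B3LYP-D3(BJ)/def2-SVP in the gas phase for the difluoromethyl member. Beside it we write a reaction energy of -30.8 kcal/mol in electronic energy between the separate, relaxed molecules of the two sides at ωB97M-V/def2-TZVP//B3LYP-D3(BJ)/def2-SVP in the gas phase for the trifluoromethyl member.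

Now the geometry of the saddle point, starting from the bond at the varied group. In rising order of the length of C6-C9 at the transition state: the cyclopropyl member, 2.26 Å; the difluoromethyl member, 2.31 Å, and the trifluoromethyl member, 2.33 Å, about the same; the oxazol-2-yl member, 2.38 Å.

Does the C6-C9 distance at the transition state go along with the barrier?

Among the four members, in every pair that differs in both, the lower barrier in electronic energy above the separated molecules at ωB97M-V/def2-TZVP//B3LYP-D3(BJ)/def2-SVP in the gas phase goes with the longer C6-C9 distance at the transition state.

Now the O2-C5 distance. The optimised structures have O2-C5 at 2.07 Å at the transition state of the cyclopropyl member and O2-C5 at 1.93 Å at the transition state of the oxazol-2-yl member. Next to these we set O2-C5 at 2.04 Å at the transition state of the difluoromethyl member and O2-C5 at 1.99 Å at the transition state of the trifluoromethyl member.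

Does the O2-C5 distance at the transition state go along with the barrier?

Among the four members, in every pair that differs in both, the lower barrier in electronic energy above the separated molecules at ωB97M-V/def2-TZVP//B3LYP-D3(BJ)/def2-SVP in the gas phase goes with the shorter O2-C5 distance at the transition state; in one further pair the barrier differs though that distance does not.

Now the bond orders. The bond orders are of Wiberg's kind, in the IAO basis, at B3LYP-D3(BJ)/def2-SVP. On the board we add the progress of the two new bonds, member by member. In the calculation, C6-C9 has made 38% of its change in bond order at the transition state of the cyclopropyl member, and O2-C5 has made 38% of its change in bond order. At the transition state of the cyclopropyl member, O2-C5 and C6-C9 are about equally far along. We write beneath that that C6-C9 has made 31% of its change in bond order at the transition state of the oxazol-2-yl member, and O2-C5 has made 47% of its change in bond order. Turning to the fluorinated pair, C6-C9 has made 36% of its change in bond order at the transition state of the difluoromethyl member, and O2-C5 has made 40% of its change in bond order. At the transition state of the difluoromethyl member, O2-C5 and C6-C9 are about equally far along. Beside it, C6-C9 has made 35% of its change in bond order at the transition state of the trifluoromethyl member, and O2-C5 has made 42% of its change in bond order. The transition state is early in all four members.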